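Start with what is drawn: `FC(F)(F)[C:5]([CH:2]=[CH2:4])=[CH2:3]` and `C/[N:9]=[CH:1]/c1ccncc1`. The trifluoromethyl group sits on C5. C5 is double-bonded to the methylene end C3 and single-bonded to C2, and C2 is double-bonded to the other methylene end, C4. C3 is therefore joined directly to the carbon that carries the group, while C4 is reached only through C2. In the partner molecule, C1 carries the pyridine ring and is double-bonded to N9, and N9 carries the methyl group.

Which connections are open? Two bonds form, each from one end of the four-carbon chain to one atom of the C1-N9 double bond. The para connection joins C4 to C1 and C3 to N9: `FC(F)(F)[C:5]([CH:2]=[CH2:4])=[CH2:3].C/[N:9]=[CH:1]/c1ccncc1>>C[N:9]1[CH2:3][C:5](C(F)(F)F)=[CH:2][CH2:4][C@@H:1]1c1ccncc1`. The meta connection joins C3 to C1 and C4 to N9: `FC(F)(F)[C:5]([CH:2]=[CH2:4])=[CH2:3].C/[N:9]=[CH:1]/c1ccncc1>>C[N:9]1[CH2:4][CH:2]=[C:5](C(F)(F)F)[CH2:3][C@H:1]1c1ccncc1`. Either way the product holds a ring of six atoms. On each path C2-C5 rises to a double bond, and C3-C5, C2-C4 and C1-N9 each drop to a single bond. Each connection can be reached in an endo or an exo form, which gives four paths from the same two molecules.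

What might one foresee from these structures? The forecaster reasoned that the trifluoromethyl group would drain electron density from its own double bond and leave C3 as the depleted end. C4 should then keep its nucleophilicity toward the electrophilic C1. The forecaster expected that C4-C1 would be the preferred new bond, with N9 closing onto C3. The meta paths should therefore lie clearly above the para paths, with C1 forced onto the depleted C3. The forecaster thought that the endo arrangement would gain a contact between the pyridine ring and the forming ring system. The forecaster judged that endo would stay in front on the meta paths as well, by a modest margin. The forecaster expected that the barriers would rise in the order endo para, exo para, endo meta, exo meta.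

Energies come in here: unless something else is named, barriers are counted from the separated molecules and given in electronic energy, in the gas phase, at ωB97M-V/def2-TZVP//B3LYP-D3(BJ)/def2-SVP.

For the four barriers, the blind forecast that the barriers would rise in the order the endo para path, the exo para path, the endo meta path and the exo meta path does not hold: in rising order of the barrier in electronic energy above the separated molecules at ωB97M-V/def2-TZVP//B3LYP-D3(BJ)/def2-SVP in the gas phase: the exo para path, 17.3 kcal/mol; the exo meta path, 19.6 kcal/mol; the endo para path, 20.8 kcal/mol; the endo meta path, 22.1 kcal/mol.

What do the four saddle points look like? On each path the reacting atoms form a ring of six atoms. The optimised structures give 2.81 Å for C4-C1 and 1.84 Å for C3-N9 at the transition state of the exo para path. Beside it stands 2.68 Å for C4-C1 and 1.83 Å for C3-N9 at the transition state of the endo para path. On the meta side there are 2.70 Å for C3-C1 and 1.85 Å for C4-N9 at the transition state of the exo meta path. The endo partner brings 2.53 Å for C3-C1 and 1.85 Å for C4-N9 at the transition state of the endo meta path.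

Now set the two exo paths against each other, the pair that differs only in the connection made. In the calculation, the barrier in electronic energy above the separated molecules at ωB97M-V/def2-TZVP//B3LYP-D3(BJ)/def2-SVP in the gas phase of the exo meta path lies 2.3 kcal/mol above that of the exo para path. The exo para path is favoured over the exo meta path, of the paths computed. The two endo paths have their own place beside the exo para path: the barrier in electronic energy above the separated molecules at ωB97M-V/def2-TZVP//B3LYP-D3(BJ)/def2-SVP in the gas phase of the endo para path lies 3.5 kcal/mol above that of the exo para path. For the remaining path, the barrier in electronic energy above the separated molecules at ωB97M-V/def2-TZVP//B3LYP-D3(BJ)/def2-SVP in the gas phase of the endo meta path lies 4.8 kcal/mol above that of the exo para path.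

What has happened to the two new bonds at each saddle point? Bond orders are Wiberg bond orders in the IAO basis, at B3LYP-D3(BJ)/def2-SVP. Take the paths one at a time. C4-C1 stands at 14% of its change in bond order at the transition state of the exo para path, and C3-N9 stands at 54% of its change in bond order. The endo partner comes next: C4-C1 stands at 17% of its change in bond order at the transition state of the endo para path, and C3-N9 stands at 56% of its change in bond order. On the meta side, C3-C1 stands at 18% of its change in bond order at the transition state of the exo meta path, and C4-N9 stands at 53% of its change in bond order. The remaining path reads in the same terms: C3-C1 stands at 22% of its change in bond order at the transition state of the endo meta path, and C4-N9 stands at 55% of its change in bond order. Placed along the reaction coordinate, the transition state is early in all four paths.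

Do the two ring products stand apart? Turning to them in the calculation, in rising order of the reaction energy in electronic energy between the separate, relaxed molecules of the two sides at ωB97M-V/def2-TZVP//B3LYP-D3(BJ)/def2-SVP in the gas phase: the endo meta path, -35.1 kcal/mol, and the exo meta path, -35.1 kcal/mol, and the endo para path, -34.7 kcal/mol, and the exo para path, -34.7 kcal/mol, about the same.

One last question: how do the barriers read at the level used for the geometries? The calculation comes to a 10.1 kcal/mol barrier in electronic energy above the separated molecules at B3LYP-D3(BJ)/def2-SVP in the gas phase on the exo para path. Next stands a 12.1 kcal/mol barrier in electronic energy above the separated molecules at B3LYP-D3(BJ)/def2-SVP in the gas phase on the exo meta path. Then comes a 13.0 kcal/mol barrier in electronic energy above the separated molecules at B3LYP-D3(BJ)/def2-SVP in the gas phase on the endo para path. The fourth value is a 14.6 kcal/mol barrier in electronic energy above the separated molecules at B3LYP-D3(BJ)/def2-SVP in the gas phase on the endo meta path.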